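A: Look at the atoms in `Brc1ccc([C@@H:1]2[CH2:9][C@H:4]3[CH:3]=[CH:2][C@@H:5]2[CH:10]=[CH:6]3)cc1>>Brc1ccc([CH:1]=[CH2:9])cc1.[cH:4]1[cH:3][cH:2][cH:5][cH:10][cH:6]1`: a para-bromophenyl group sits on C1, and its neighbour C9 is a bare methylene.

B: What ties that pair to the rest?

A: C1 is bonded to C5, and C9 to C4. The two other bridges between C4 and C5 carry the double bonds C2-C3 and C6-C10.

B: So what kind of step is this?

A: As drawn, from left to right, this step is a retro-Diels-Alder loss of an alkene from a bicyclooctadiene to an arene.

B: Which bonds go?

A: C4-C9 and C5-C1 break, and C1-C9 rises to a double bond. The other ring carbons end as benzene. C1 and C9 end as a vinyl group on the bromophenyl ring.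

B: What would one expect from the structures alone, starting with the energy balance?

A: The forecaster reasoned that the release of benzene would bring the full stabilisation of that ring. The forecaster argued that the loss of two single bonds for one new double bond would nearly cancel this gain. The conjugation of the new double bond with the bromophenyl ring was expected to tip the balance downhill.

B: And the climb to the saddle point?

A: The forecaster thought that the ring stabilisation would begin to develop on the way up. The forecaster reasoned that the bromophenyl group on C1 would delocalise the character developing there and would ease the barrier.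

B: On what footing do the energies stand?

A: What follows is electronic energy at ωB97M-V/def2-TZVP on geometries from B3LYP-D3(BJ)/def2-SVP in the gas phase wherever nothing else is named, with each barrier counted from the reactant at its lowest located minimum.

B: How high is the saddle point, then?

A: The calculation arrives at a barrier in electronic energy above the reactant at its lowest located minimum at ωB97M-V/def2-TZVP//B3LYP-D3(BJ)/def2-SVP in the gas phase that comes to 31.7 kcal/mol. The blind forecast of 35.0 kcal/mol for the barrier in electronic energy above the reactant at its lowest located minimum at ωB97M-V/def2-TZVP//B3LYP-D3(BJ)/def2-SVP in the gas phase lies 3.3 kcal/mol over the calculated value.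

B: What do the other levels give on the same structures?

A: With the saddle point and the minima on both sides kept as optimised at B3LYP-D3(BJ)/def2-SVP, the barrier in electronic energy above the reactant at its lowest located minimum in the gas phase comes to 23.3 kcal/mol at B3LYP-D3(BJ)/def2-SVP, 27.9 kcal/mol at M06-2X/def2-TZVP, 32.9 kcal/mol at ωB97X-D/def2-SVP, 30.9 kcal/mol at ωB97X-D/def2-TZVP and 31.7 kcal/mol at ωB97M-V/def2-TZVP.

B: What does each change of level do, one at a time?

A: In electronic energy in the gas phase, the change from B3LYP-D3(BJ)/def2-SVP to M06-2X/def2-TZVP//B3LYP-D3(BJ)/def2-SVP raises the barrier, counted from the reactant at its lowest located minimum, by 4.6 kcal/mol. Next, in electronic energy in the gas phase, the change from B3LYP-D3(BJ)/def2-SVP to ωB97X-D/def2-SVP//B3LYP-D3(BJ)/def2-SVP raises the barrier, counted from the reactant at its lowest located minimum, by 9.6 kcal/mol. Finally, in electronic energy in the gas phase, the change from B3LYP-D3(BJ)/def2-SVP to ωB97X-D/def2-TZVP//B3LYP-D3(BJ)/def2-SVP raises the barrier, counted from the reactant at its lowest located minimum, by 7.6 kcal/mol.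

B: Where does the step lead?

A: The path ends at a reaction energy of -7.2 kcal/mol in electronic energy between the minima at the two ends of the path at ωB97M-V/def2-TZVP//B3LYP-D3(BJ)/def2-SVP in the gas phase. The calculation also holds a reaction energy of -14.0 kcal/mol in electronic energy between the minima at the two ends of the path at B3LYP-D3(BJ)/def2-SVP in the gas phase. Separation brings a reaction energy of -3.0 kcal/mol in electronic energy between the separate, relaxed molecules of the two sides at ωB97M-V/def2-TZVP//B3LYP-D3(BJ)/def2-SVP in the gas phase. The blind forecast of -8.0 kcal/mol for the reaction energy in electronic energy between the separate, relaxed molecules of the two sides at ωB97M-V/def2-TZVP//B3LYP-D3(BJ)/def2-SVP in the gas phase lies 5.0 kcal/mol under the calculated value.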